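Which bonds have to be made and broken in `FC(F)[C:5]#[N+:1][S-:9].CO/[CH:8]=[CH:6]/C=O>>CO[C@@H:8]1[S:9][N:1]=[C:5](C(F)F)[C@H:6]1C=O`? Two bonds form, C5-C6 and S9-C8. C5-N1 drops from a triple to a double bond, and C6-C8 drops to a single bond. No atom leaves either partner, and all four changes belong to the same step.

What does each partner bring? `FC(F)[C:5]#[N+:1][S-:9]` is a nitrile sulfide: a chain of C5, N1 and S9, with C5 triply bonded to N1, a formal plus charge on N1 and a formal minus charge on S9. A difluoromethyl group stands on C5, the end of the chain opposite S9. The chain therefore offers two ends, C5 and S9. `CO/[CH:8]=[CH:6]/C=O` brings a double bond between C6 and C8. C8 carries a methoxy group and one hydrogen, C6 carries a formyl group and one hydrogen, and the two groups stand on opposite sides of the double bond as drawn.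

Which end of the chain meets which carbon? The labels settle it: C5 bonds to C6, the carbon with the formyl group, and S9 bonds to C8, the carbon with the methoxy group.

What does the product look like? The product `CO[C@@H:8]1[S:9][N:1]=[C:5](C(F)F)[C@H:6]1C=O` holds a five-membered ring of one sulfur, one nitrogen and three carbons. Going round it from C8, the atoms run S9, N1, C5, C6 and back to C8. The one double bond in the ring lies between N1 and C5, and C5 keeps its difluoromethyl group. C8 and C6 are both drawn as stereocentres. The formal charges on N1 and S9 are gone, and the product is neutral as drawn.

What does it take to pass through the transition state, in which the formyl group is s-trans to the reacting C6-C8 double bond?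

Each number in a solvent rests on single points at the gas-phase geometries, in electronic energy at B3LYP-D3(BJ)/def2-SVP, and is set against the gas phase; the barrier is counted from the complex of the two partners; up to 0.5 kcal/mol counts as about the same. For this step the calculation finds a barrier of 10.1 kcal/mol in the gas phase.

The conductor-like model lowers the barrier by 0.9 kcal/mol in acetonitrile and lowers it by 0.4 kcal/mol in toluene: the second counts as about the same as in the gas phase. SMD lowers the barrier by 0.6 kcal/mol in acetonitrile and raises it by 0.2 kcal/mol in toluene: the second counts as about the same as in the gas phase. The two continuum models part most for toluene: SMD gives a barrier 0.6 kcal/mol higher than the conductor-like model.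

By charge is meant the IAO charge. The labelled atoms are C5 and N1 of the triple bond as drawn, S9 at the end of the chain, and C6 and C8 of the double bond as drawn; C5-C6 and S9-C8 form at them, C5-N1 drops to a double bond, and C6-C8 drops to a single bond. The labelled atoms bear about as much charge, whatever its sign, at the transition state as at the reactant end of the path. In every 100 steps computed alike whose labelled atoms bear about as much charge, signs aside, at the transition state, acetonitrile in the conductor-like model lowers the barrier in 48, raises it in 17 and leaves it about the same in 35: this step belongs to the 48 with the lower barrier; in SMD acetonitrile lowers this step's barrier.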